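Look at what sits on and next to the reacting atoms in `c1cc([C@H:6]([CH3:1])[O:4][CH:8]=[O:2])co1>>c1cc([CH:6]=[CH2:1])co1.[O:4]=[CH:8][OH:2]`: C6 carries a furan ring, a methyl carbon, C1, and an oxygen, O4. The step drawn here, read from left to right, is an ester pyrolysis (syn elimination of an acid from a carboxylic or carbonic ester).

What exactly are you looking at on the left? The molecule is an ester of formic acid. C6 also holds one hydrogen, and the drawing marks it as a stereocentre. The furan ring is joined to C6 through a ring carbon that stands one atom away from the ring oxygen. Beyond O4 comes C8, which bears a hydrogen of its own and a double bond to O2. C1 bears three hydrogens, and one of them is called H1 here.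

Which bonds must change? Two bonds break and one new bond forms. The H1-C1 bond breaks, the C6-O4 bond breaks, and the H1-O2 bond forms. H1 therefore leaves the methyl carbon for the carbonyl oxygen of the formate group, and the one ester becomes two molecules. At the saddle point the reacting atoms form a ring of six atoms: C1, C6, O4, C8, O2 and H1.

And what is new on the right? In `[CH2:1]=[CH:6]c1ccoc1`, C1-C6 rises to a double bond, giving a vinyl group on the furan ring, and C6 is a stereocentre no longer. The second product, `[O:4]=[CH:8][OH:2]`, is formic acid: O4-C8 rises to a double bond, C8-O2 drops to a single bond, and O2 now bears the former H1.

Electronic energies in the gas phase, barriers from the reactant at its lowest located minimum; both levels on geometries from B3LYP-D3(BJ)/def2-SVP. 50.7 kcal/mol at M06-2X/def2-TZVP, 47.9 kcal/mol at ωB97M-V/def2-TZVP: this step's barrier moves by -2.8 kcal/mol between the two. Eight of ten of the 202 steps of its class computed alike show a move between -2.8 kcal/mol and -1.6 kcal/mol, with a median of -2.5 kcal/mol: this step lies at the lower edge of that span. For a next step of this class computed alike: add the class's median to the barrier at M06-2X/def2-TZVP and allow for 0.9 kcal/mol: in eight of ten or more of these steps the sum lay that near the barrier at ωB97M-V/def2-TZVP. For this step the sum is 48.2 kcal/mol and the barrier at ωB97M-V/def2-TZVP 47.9 kcal/mol: 0.3 kcal/mol apart, within the allowance; with nothing added the two barriers lie 2.8 kcal/mol apart; this step is one of the 202 steps counted.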